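The forecaster could see the two structures, the bonds that change, the level and the medium, and it could see no number from the calculation. The reaction as drawn is `C(OC(C)=O)CN[C@H]1c2c(CCC1)on[c:9]2[O-:2].[CH2:7](c1ccc(cc1)F)[Br:8]>>c1cc(F)ccc1[CH2:7][O:2][c:9]1c2[C@@H](CCCc2on1)NCCOC(=O)C.[Br-:8]`. As drawn, the step is an SN2 attack on an alkyl halide by an aryloxide.

The substrate holds a five-membered ring with adjacent oxygen and nitrogen atoms, fused to a six-membered carbocycle. O2 bears the formal negative charge and is bonded to C9. In the fluorobenzyl bromide, C7 is bonded to Br8 and to a benzene ring that has fluorine para to it. Between the two sides, O2-C7 forms and C7-Br8 breaks.

The forecaster reasoned that O2 would be a weak nucleophile for an oxygen anion. It reasoned that the charge would be spread over O2, C9 and the ring nitrogen, much as in a carboxylate. The forecaster expected the ring oxygen and nitrogen to withdraw further electron density. It thought the neighbouring secondary amine would stabilise the anion through a close contact with O2, and it expected that contact to be strained at the saddle point. The forecaster assumed that contacts between the anion and the benzylic and aryl hydrogens would be lost there too. Each of these losses should raise the barrier. The forecaster argued that the benzylic position and a good leaving group would help on the other side. It concluded that the barrier should lie above that of a localised alkoxide. The forecaster pictured the three remaining groups on C7 flattening at the transition state. It expected O2-C7 and C7-Br8 to take lengths typical of a benzylic transition state.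

The scale is gas-phase free energy (low modes treated after Grimme, at 298 K and 1 atm), from the complex of both partners, unless noted. The geometries and energies were taken from a neural network potential, OrbMol v2. The step has a barrier that comes to 12.2 kcal/mol. The blind guess of 15.0 kcal/mol for the barrier lies 2.8 kcal/mol over the calculated value. A single initial conformer stands behind the barrier.

Wiberg bond orders and charges were computed with GFN2-xTB. The saddle point carries a bond order of 0.27 for O2-C7 at the transition state and a bond order of 0.49 for C7-Br8. Beside these two stands a bond order of 1.31 for C9-O2. The substrate has given up charge at the transition state, and the fluorobenzyl bromide has taken up charge at the saddle point.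

Now the geometry of the bond to oxygen. The calculation yields O2-C7 of length 1.44 Å at the path's product end and O2-C7 at 2.10 Å at the saddle. The forecast of 2.00 Å for O2-C7 is 0.10 Å shorter than the calculated value. On the side of the bromine, the optimised structures have a C7-Br8 separation of 1.98 Å at the reactant end of the path and C7-Br8 at 2.47 Å in the transition structure. The forecast of 2.39 Å for C7-Br8 is 0.08 Å shorter than the calculated value. The potential aims to copy ωB97M-V in def2-TZVPD.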